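The reactant `O=[C:4]1[CH2:5][C@@H:3](O)[NH:8]1` is a four-membered ring made of C4, N8, C3 and C5. C4 is a carbonyl carbon and carries an exocyclic oxygen. N8 bears one hydrogen and sits between C4 and C3. C3 carries a hydroxyl group and one hydrogen. C5 is a plain methylene group that links C3 to C4. The products are the enol `[CH2:5]=[CH:3]O` and isocyanic acid `[NH:8]=[C:4]=O`. The ring is therefore cut across. C3-N8 breaks. C5-C4 breaks. C3-C5 rises to a double bond. N8-C4 rises to a double bond. The four reacting atoms are the ring atoms themselves, so the transition state keeps a ring of four atoms.

From the structures alone, the forecaster reasoned that a cleavage of both ring bonds at once would be electronically disfavoured. It expected the substituents to decide the sequence. The forecaster argued that the oxygen lone pair of the hydroxyl group would support positive character growing on C3 as C3-N8 stretches. It reasoned that N8 would take up the negative character and spread it into the neighbouring carbonyl group. The forecaster thought that C5-C4 would have no such help, since C5 is a plain methylene and C4 would take on its cumulene character only once the nitrogen is free. C3-N8 was thus expected to go first, and C5-C4 was expected to fragment in a second stage beyond a single saddle point. The forecaster judged that C5-C4 would remain largely intact at the saddle point, and it guessed a central transition state on that ground. The forecaster assumed that four-membered ring openings of this kind are costly, and it expected the hydroxyl group to reduce the cost.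

Two conventions are needed to follow the path: by bond order is meant the Wiberg bond order in the IAO basis, and unless something else is named, an energy here is an electronic energy at B3LYP-D3(BJ)/def2-SVP in the gas phase, and a barrier is counted from the minimum at the reactant end of the path. The place to look on the way up is the bond between C3 and N8, with C5-C4 beside it for reference: 25% into the stretch of the path in which the bonds change, the electronic energy at B3LYP-D3(BJ)/def2-SVP in the gas phase stands at 30.5 kcal/mol above the minimum at the reactant end of the path; C5-C4 is 1.56 Å long (bond order 0.87), C3-N8 is 2.01 Å long (0.58). The next thing to inspect is the same pair of bonds at the top of the profile. In the calculation, the transition state comes at 52% of the stretch of the path in which the bonds change, and 52% into the stretch of the path in which the bonds change, the electronic energy at B3LYP-D3(BJ)/def2-SVP in the gas phase stands at 41.4 kcal/mol above the minimum at the reactant end of the path; C5-C4 is 1.69 Å long (bond order 0.68), C3-N8 is 2.39 Å long (0.16). As for the two ring bonds there, at the transition state, C5-C4 is less advanced than C3-N8. On the position of the saddle point, the blind forecast that the transition state would be central holds: judged by how far the bond changes have come, the transition state is central. Each bond also has its own midpoint on the path: C3-N8 reaches half of its change at 31% of the stretch of the path in which the bonds change, whereas C5-C4 reaches half of its change at 68% of that stretch. On the sequence, the blind forecast that C3-N8 would change before C5-C4 along the path holds: along the path C3-N8 changes before C5-C4. On the form of the path, the forecast that the path would run in two stages does not hold: along the path the bonds change in one stage. What remains is the height of the climb. The calculation gives a barrier of 41.4 kcal/mol in electronic energy above the minimum at the reactant end of the path at B3LYP-D3(BJ)/def2-SVP in the gas phase. On the same geometries the calculation gives a barrier of 45.0 kcal/mol in electronic energy above the minimum at the reactant end of the path at ωB97M-V/def2-TZVP//B3LYP-D3(BJ)/def2-SVP in the gas phase. On the height, the blind forecast of 38.0 kcal/mol for the barrier in electronic energy above the minimum at the reactant end of the path at B3LYP-D3(BJ)/def2-SVP in the gas phase came out 3.4 kcal/mol too low.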